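`CC(=O)O[C:8]1=[C:5](C(C)(C)C)[O:9][C:6](=[O:2])[C:4]1=O`

O9-C6 and C6-C4 are the bonds to break in `CC(=O)O[C:8]1=[C:5](C(C)(C)C)[O:9][C:6](=[O:2])[C:4]1=O>>CC(=O)O[C:8]([C:5](C(C)(C)C)=[O:9])=[C:4]=O.[C-:6]#[O+:2]`, and the drawing makes no bond between atoms not already joined. The step drawn here, read from left to right, is a loss of carbon monoxide from a furan-2,3-dione to an alpha-oxoketene.

The reactant `CC(=O)O[C:8]1=[C:5](C(C)(C)C)[O:9][C:6](=[O:2])[C:4]1=O` is a five-membered ring made of C4, C6, O9, C5 and C8, with O9 as its one ring oxygen. C6 is the ester carbon of the ring: it carries O2 as its carbonyl oxygen and is singly bonded to O9 and to C4. C4 is a ketone carbon with a carbonyl oxygen of its own, which has no label, and its second ring neighbour is C8. C8 and C5 share the ring's carbon-carbon double bond. C8 bears an acetoxy group, attached through that group's ester oxygen. C5 bears a tert-butyl group and is bonded to O9.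

Both breaking bonds end at C6, which leaves the ring with O2 attached. C6-O2 rises to a triple bond in the small product `[C-:6]#[O+:2]`, drawn with a formal negative charge on C6 and a formal positive charge on O2. The other product, `CC(=O)O[C:8](=[C:4]=O)[C:5](=[O:9])C(C)(C)C`, is an open chain. O9-C5 rises to a double bond, a new ketone carbonyl at C5. C4-C8 rises to a double bond, the new ketene unit, with C4 as its carbonyl carbon. C8-C5 drops to a single bond, and this link joins the ketene carbon C8, with its acetoxy group, to the ketone carbon C5.

The two barriers are taken from the reactant at its lowest located minimum; one level serves throughout, B3LYP-D3(BJ)/def2-SVP, for geometries and harmonic frequencies too; free energies are for an ideal gas at 1 atm, 298.15 K; in this class one molecule passes through the saddle point. Zero-point energy, thermal enthalpy and entropy all change on the way up; the first two changes, and minus the temperature times the third, make the electronic barrier a free energy of activation. This step's barrier is 34.0 kcal/mol in electronic energy and 29.7 kcal/mol in free energy: a correction of -4.3 kcal/mol. A lone molecule gives up neither its translation nor much of its rotation on the way up, so the entropy term stays small: -2.0 kcal/mol. -4.1 kcal/mol is the median correction over 337 of the class's steps, and -4.5 kcal/mol to -3.2 kcal/mol holds four in five of them; the step told here lies inside that range. To estimate a further step of this class, take 4.1 kcal/mol off its electronic barrier and expect to be within 0.9 kcal/mol, as for at least four in five counted steps. Applied here the rule yields 29.9 kcal/mol, the calculation 29.7 kcal/mol; that leaves 0.2 kcal/mol, which is inside the margin.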